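Next to the reacting atoms of `N[N:1](C[C:9](O)=[O:7])[CH:2]=O>>N[N:1]1C[C@@:9]1(O)[O:7][CH:2]=O` stand an amino group on N1, a hydrogen and a carbonyl oxygen on C2, and a hydroxyl group on C9. What is called its class here: steps of two public data sets, computed anew, whose bonds form, break and change in order between the same elements and in the same pattern as this one's. The reactant `N[N:1]([CH:2]=O)C[C:9](=[O:7])O` is a single neutral molecule built on a hydrazine unit. N1 is joined to the amino nitrogen, to the formyl carbon C2 and to a methylene carbon. That methylene carbon is joined in turn to C9, the carbon of a carboxylic acid group. O7 is the carbonyl oxygen of this acid and is doubly bonded to C9, whereas the hydroxyl oxygen on C9 carries no label. The formyl oxygen on C2 carries no label either, and it is drawn with a double bond to C2 on each side of the reaction. In the reactant, N1 and C9 are separated by the methylene carbon, and the path from C2 to O7 through the chain runs over four bonds. Four atoms take part in the bond changes: N1, C2, O7 and C9. Two bonds form, N1-C9 and C2-O7. One bond breaks, N1-C2. C9-O7 drops to a single bond. At the saddle point the reacting atoms form a ring of four atoms. The product `N[N:1]1C[C@@:9]1(O)[O:7][CH:2]=O`, an isomer of the reactant, contains a new ring of three atoms: N1, the methylene carbon and C9. C9 now bears the hydroxyl group and O7, and it is drawn as a stereocentre. O7 now bears the formyl group, as a formate ester, and N1 still bears the amino group. Counted from the minimum at the reactant end of the path: electronic energies, gas phase, geometries from B3LYP-D3(BJ)/def2-SVP throughout. +0.8 kcal/mol: by so much this step's barrier moves from M06-2X/def2-TZVP, 71.7 kcal/mol, to ωB97M-V/def2-TZVP, 72.5 kcal/mol. For that change the class's median is -0.6 kcal/mol over 96 steps computed alike; eight of ten lie between -2.4 kcal/mol and +0.5 kcal/mol; this step lies over the upper end of that span. What to allow for on a next step of this class computed alike: 1.8 kcal/mol around the barrier at M06-2X/def2-TZVP with the class's median added, as in eight of ten or more of these steps. This step's own sum, 71.1 kcal/mol, misses its barrier at ωB97M-V/def2-TZVP by 1.4 kcal/mol: within the allowance; the allowance is the longer of the span's two sides, so a step beyond the span's nearer end can still lie within the allowance; with nothing added the two barriers lie 0.8 kcal/mol apart; this step is itself among the 96 steps counted.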